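I start with the groups that sit on and next to the reacting atoms in this drawing: `C[C:6](=[O:4])[C:8](C(F)F)=[C:9]=[O:10].FC(F)(F)[CH:5]=[O:1]>>C[C:6]1=[C:8](C(F)F)[C:9](=[O:10])[O:1][C@H:5](C(F)(F)F)[O:4]1`. As drawn, from left to right, this step is a [4+2] cycloaddition of an alpha-oxoketene with a carbonyl compound to a 1,3-dioxin-4-one.

The left-hand partner, `C[C:6](=[O:4])[C:8](=[C:9]=[O:10])C(F)F`, is a ketene. C9 is the central carbon of the cumulated unit C8, C9, O10, and it carries nothing besides C8 and O10. C8 bears two groups. One is a difluoromethyl group, attached directly. The other is an acetyl group, whose carbonyl carbon is C6 and whose oxygen is O4, and its methyl group sits on C6. The right-hand partner, `[O:1]=[CH:5]C(F)(F)F`, is trifluoroacetaldehyde. C5 carries one hydrogen and a trifluoromethyl group, and O1 is its carbonyl oxygen. So a fluorinated carbon stands on each of two reacting atoms: the difluoromethyl group on C8 and the trifluoromethyl group on C5. The methyl group on C6 is the one substituent on a reacting atom with no fluorine in it, apart from the hydrogen on C5.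

Now the bonds. Two new bonds form, and both join the partners. O4-C5 links the acetyl oxygen to the aldehyde carbon, and C9-O1 links the aldehyde oxygen to the ketene carbon. Nothing is drawn as breaking. The remaining changes are changes of bond order between atoms already joined. O4-C6 drops to a single bond. C5-O1 drops to a single bond. C8-C9 drops to a single bond. C6-C8 rises to a double bond.

Going round the ring of the product, `C[C:6]1=[C:8](C(F)F)[C:9](=[O:10])[O:1][C@H:5](C(F)(F)F)[O:4]1`, one passes C6, C8, C9, O1, C5 and O4 and comes back to C6, a ring of six atoms. C6 still carries its methyl group and C8 its difluoromethyl group, and these two carbons are now joined by the ring double bond. C9 keeps O10 as a carbonyl oxygen and is bonded to O1 in the ring. C5 stands between O1 and O4, still carries its hydrogen and its trifluoromethyl group, and is the stereocentre of the product as drawn. Every substituent that went in stays on its atom.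

How far a bond has come means the share that it has made of its change in Wiberg bond order between the path's two ends; energies are electronic, at B3LYP-D3(BJ)/def2-SVP, in the gas phase, counted from the complex of the two partners. This step's barrier is 6.9 kcal/mol and its reaction energy -29.3 kcal/mol. The saddle point in numbers: O4-C5 2.09 Å (bond order 0.21) and C9-O1 2.16 Å (bond order 0.16). On the mean the two forming bonds have come 18% of their way at the saddle point; the 141 steps of its class computed alike show a median of 24%, eight of ten between 18% and 32%: this step lies at the lower edge of that span, within a point of its end. Of these steps the half with a reaction energy of -22.9 kcal/mol or under has its saddle points at a median of 22%, the other half at 27%: in this class the bonds have come less far at the saddle points of the more downhill steps; this step is of the more downhill half. Its class beside two others computed alike, in the order of their median reaction energies; each gives that median and the median of how far the bonds have come at the saddle points: a loss of carbon dioxide from a dioxazolone to an isocyanate (the Lossen type), 255 steps: -46.1 kcal/mol, 45%; this step's class, 141 steps: -22.9 kcal/mol, 24%; a [2+2] cycloreversion of a 4-alkylidene beta-lactone to two ketenes, 54 steps: +24.5 kcal/mol, 57%. Within 8 points of the median of this step's class: there lie eight of ten or more of its steps, and so much a next step of the class has to allow for; less far the more downhill that next step is.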